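Question: how high is the barrier of the step `Fc1ccc([C:2]#[N+:8][O-:6])cc1.CO[C:5]#[CH:9]>>CO[c:5]1[o:6][n:8][c:2](-c2ccc(F)cc2)[cH:9]1` at each of three levels of theory, and how far do the numbers differ from level to level?

On the left, C2 carries a para-fluorophenyl group and is joined by a triple bond to N8, which bears a formal positive charge. N8 carries O6, which bears a formal negative charge. In the second molecule, C5 carries a methoxy group, C9 carries a hydrogen, and a triple bond joins the two carbons. On the right, the methoxy group still stands on C5, the para-fluorophenyl group still stands on C2, and C9 still carries its hydrogen. Two bonds form: C2-C9 and O6-C5. Each new bond ends at one carbon of the former triple bond of the second molecule: C2-C9 at the carbon with the hydrogen, O6-C5 at the carbon with the methoxy group. The product as drawn holds a ring of five atoms, running O6, N8, C2, C9, C5. As drawn, from left to right, this step is a 1,3-dipolar cycloaddition of a nitrile oxide to an alkyne. At the saddle point the reacting atoms form a ring of five atoms.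

The saddle point and the minima on both sides were optimised at B3LYP-D3(BJ)/def2-SVP. Both PBE0-D3(BJ)/def2-TZVP and ωB97X-D/def2-TZVP are single points on those geometries. How high is the barrier at each level? What reaction energy does each level give? What shift separates each single-point level from the level of the geometry?

The setting, unless another is named: electronic energy, B3LYP-D3(BJ)/def2-SVP, the gas phase, with a barrier measured from the separated molecules. For the optimised saddle point the calculation gives a barrier that comes to 8.1 kcal/mol in electronic energy above the separated molecules at B3LYP-D3(BJ)/def2-SVP in the gas phase. The first single point on that structure yields a barrier that comes to 10.8 kcal/mol in electronic energy above the separated molecules at PBE0-D3(BJ)/def2-TZVP//B3LYP-D3(BJ)/def2-SVP in the gas phase. The second single point comes out as a barrier that comes to 14.9 kcal/mol in electronic energy above the separated molecules at ωB97X-D/def2-TZVP//B3LYP-D3(BJ)/def2-SVP in the gas phase.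

Now the reaction energies, with the two molecules on the left and the product on the right. The optimised minima give a reaction energy that comes to -90.8 kcal/mol in electronic energy between the separate, relaxed molecules of the two sides at B3LYP-D3(BJ)/def2-SVP in the gas phase. The first single-point level yields a reaction energy that comes to -94.4 kcal/mol in electronic energy between the separate, relaxed molecules of the two sides at PBE0-D3(BJ)/def2-TZVP//B3LYP-D3(BJ)/def2-SVP in the gas phase. The second brings a reaction energy that comes to -91.4 kcal/mol in electronic energy between the separate, relaxed molecules of the two sides at ωB97X-D/def2-TZVP//B3LYP-D3(BJ)/def2-SVP in the gas phase.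

Now the shifts, in the same sequence of levels. From B3LYP-D3(BJ)/def2-SVP to PBE0-D3(BJ)/def2-TZVP//B3LYP-D3(BJ)/def2-SVP the barrier, counted from the separated molecules, rises by 2.7 kcal/mol; both barriers are in electronic energy in the gas phase. For the second single-point level, from B3LYP-D3(BJ)/def2-SVP to ωB97X-D/def2-TZVP//B3LYP-D3(BJ)/def2-SVP the barrier, counted from the separated molecules, rises by 6.8 kcal/mol; both barriers are in electronic energy in the gas phase.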